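Read as drawn, the two partners already show where the choice lies. `FC(F)(F)[C:8]#[N+:1][O-:9]` is a chain of C8, N1 and O9, with a trifluoromethyl group on C8, a triple bond between C8 and N1, and formal charges on N1 and O9. `CO[C:7]1=[CH:5]CCCC1=O` is a six-membered ring with a double bond between C5 and C7. C7 carries a methoxy group and stands next to the ring ketone carbon, so it bears no hydrogen. C5 carries one hydrogen and is joined to a ring methylene group. The chain has a carbon end and an oxygen end, and the two alkene carbons bear different groups, so two pairings are possible.

In each pairing two bonds form. Path 2 is drawn as `FC(F)(F)[C:8]#[N+:1][O-:9].CO[C:7]1=[CH:5]CCCC1=O>>CO[C@@:7]12C(=O)CCC[C@@H:5]1[C:8](C(F)(F)F)=[N:1][O:9]2`. Here C8-C5 forms and O9-C7 closes the new ring. Path 1 is drawn as `FC(F)(F)[C:8]#[N+:1][O-:9].CO[C:7]1=[CH:5]CCCC1=O>>CO[C@@:7]12C(=O)CCC[C@@H:5]1[O:9][N:1]=[C:8]2C(F)(F)F`. Here C8-C7 forms and O9-C5 closes the new ring. On both paths C5-C7 drops to a single bond and C8-N1 drops from a triple to a double bond. Each product has the six-membered ring sharing C5 and C7 with a new five-membered ring that holds C8, N1 and O9. On either path C7 ends bonded to four atoms other than hydrogen: the methoxy oxygen, the ketone carbon, C5 and its new partner. The drawings alone leave open how far each new bond has come at the saddle point and how high each barrier stands.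

The forecaster reasoned that the trifluoromethyl group would make the nitrile oxide the acceptor partner. It pictured the alkene, with its methoxy group, as the donor partner. The forecaster thought that the largest orbital lobes would lie on C5 and on C8, and it reasoned that these two atoms should bond. The forecaster argued that the ketone taken alone would point to C5 as well. The forecaster also argued that the slim oxygen end would approach the fully substituted C7 more readily than C8 with its trifluoromethyl group. The forecaster judged that path 1 would pair both ends the wrong way. The forecaster expected that path 2 would have the lower barrier, and it guessed a size for the gap.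

Unless something else is named, an energy here is an electronic energy at ωB97M-V/def2-TZVP on geometries from B3LYP-D3(BJ)/def2-SVP in the gas phase and a barrier is counted from the separated molecules. On the two barriers, the blind forecast that path 2 would have the lower barrier holds: the barrier in electronic energy above the separated molecules at ωB97M-V/def2-TZVP//B3LYP-D3(BJ)/def2-SVP in the gas phase on path 1, 13.9 kcal/mol, is higher than that on path 2, 10.0 kcal/mol. The blind forecast of 3.5 kcal/mol for the gap by which path 2 would lie below the other, both barriers taken in electronic energy above the separated molecules at ωB97M-V/def2-TZVP//B3LYP-D3(BJ)/def2-SVP in the gas phase, came out 0.4 kcal/mol too small, which counts as a hit.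

The next question is how far each pair of new bonds has come at its saddle point. At the transition state of each path the reacting atoms form a ring of five atoms. The charges are IAO charges and the bond orders are of Wiberg's kind, in the IAO basis, at B3LYP-D3(BJ)/def2-SVP. The transition state is early in both paths. The calculation finds lengths of 2.22 Å for C8-C5 and 2.72 Å for O9-C7 at the transition state of path 2. At the transition state of path 2, C8-C5 is further along than O9-C7. The optimised structure on the rival route has lengths of 2.35 Å for C8-C7 and 2.21 Å for O9-C5 at the transition state of path 1. O9-C5 and C8-C7 are about equally far along at the transition state of path 1.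

Path 2 is favoured over path 1, of the paths computed: the barrier in electronic energy above the separated molecules at ωB97M-V/def2-TZVP//B3LYP-D3(BJ)/def2-SVP in the gas phase of path 2 lies 3.9 kcal/mol below that of path 1. For a second reading of the two structures, the barrier in electronic energy above the separated molecules at B3LYP-D3(BJ)/def2-SVP in the gas phase on path 2, 2.3 kcal/mol, is lower than that on path 1, 7.0 kcal/mol.

Each path ends in its own product, `CO[C@]12ON=C(C(F)(F)F)[C@H]1CCCC2=O` on path 2 and `CO[C@@]12C(=O)CCC[C@@H]1ON=C2C(F)(F)F` on path 1. Set side by side, the reaction energy in electronic energy between the separate, relaxed molecules of the two sides at ωB97M-V/def2-TZVP//B3LYP-D3(BJ)/def2-SVP in the gas phase on path 1, -47.9 kcal/mol, is higher than that on path 2, -56.3 kcal/mol.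

The charges at the two saddle points can be compared at the ends of the chain. At the carbon end, the charge on C8 at the transition state of path 2, -0.05 e, is more positive than that at the transition state of path 1, -0.10 e. At the oxygen end, the charge on O9 at the transition state of path 1, -0.27 e, is more positive than that at the transition state of path 2, -0.32 e.

Does the barrier go along with the charge on O9?

In this pair the lower barrier in electronic energy above the separated molecules at ωB97M-V/def2-TZVP//B3LYP-D3(BJ)/def2-SVP in the gas phase goes with the more negative charge on O9 at the transition state.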